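`[H]/N=[CH:9]/[O:3][C:4](=C)[NH:1]C`

Which bonds change when this molecule comes apart, and how far is the barrier of a step like it corrected?

The ring of atoms in which the bonds change has four members at the saddle point, N1, C9, O3 and C4, and the reaction as drawn is `[H]/N=[CH:9]/[O:3][C:4](=C)[NH:1]C>>[H]/N=[CH:9]/[NH:1]C.C=[C:4]=[O:3]`. The steps classed with this one are steps that start from one molecule, taken from two public data sets and computed anew; they share one pattern of bonds with it: a carbon-nitrogen bond forms, a carbon-nitrogen bond breaks, a carbon-oxygen bond breaks and a carbon-oxygen single bond becomes a double bond. For the class it counts which bonds change and which of them share an atom, nothing else in the molecule; no member has more than 10 non-hydrogen atoms.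

Start with the reactant, `[H]/N=[CH:9]/[O:3][C:4](=C)[NH:1]C`, one open-chain molecule with seven non-hydrogen atoms. C4 has three neighbours: O3, N1 and a methylene end joined to it by a double bond. N1 bears one hydrogen and a methyl group. O3 is the link between C4 and C9. C9 bears one hydrogen and is double-bonded to a nitrogen that carries a hydrogen of its own. As drawn, N1 and C9 stand three bonds apart along the chain N1, C4, O3, C9.

In the step, N1-C9 forms, C9-O3 breaks, N1-C4 breaks, and C4-O3 rises to a double bond. Two molecules result: C9 now bears N1 in place of O3, which gives the amidine `[H]/N=C/NC`, and C4 now bears just the methylene end and O3, which gives the ketene `C=C=O`.

The two barriers are taken from the minimum at the reactant end of the path; one level serves throughout, B3LYP-D3(BJ)/def2-SVP in the gas phase, for geometries and harmonic frequencies too; in this class one molecule passes through the saddle point. At absolute zero the vibrations still hold energy, the zero-point energy; its change up to the saddle point corrects the electronic barrier. In electronic energy the barrier is 41.3 kcal/mol, with zero-point energy 40.2 kcal/mol: this step's correction comes to -1.1 kcal/mol. 123 steps of the class are counted: their median correction is -1.9 kcal/mol, and four of five run from -2.9 kcal/mol to -1.2 kcal/mol; this step's correction lies over that range. To estimate a further step of this class, take 1.9 kcal/mol off its electronic barrier and expect to be within 1.0 kcal/mol, as for at least four in five counted steps. Here: 41.3 kcal/mol less 1.9 kcal/mol leaves 39.4 kcal/mol, against 40.2 kcal/mol computed: 0.8 kcal/mol apart, inside the margin; the margin is the longer of that range's two sides from the median, so a step beyond the end nearer the median can still lie inside it.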